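`CCC(=O)[C@H:8]([CH:1]=[CH2:7])[N+:6](C)(C)[O-:5]`

Notes to self on this one. C8 carries a ketone carbonyl with an ethyl group behind it, a vinyl group made of C1 and C7, a hydrogen, and N6. N6 holds two methyl groups and O5, with a formal plus on N6 and a formal minus on O5.

As drawn: `CCC(=O)[C@H:8]([CH:1]=[CH2:7])[N+:6](C)(C)[O-:5]>>CCC(=O)/[CH:8]=[CH:1]/[CH2:7][O:5][N:6](C)C`.

As drawn, from left to right, this step is a [2,3]-Meisenheimer rearrangement of an allylic amine oxide.

Read across the arrow, C7-O5 forms and C8-N6 breaks, while C1-C8 rises to a double bond and C7-C1 drops to a single bond. The product has no formal charges left, and its new double bond stands right next to the ketone carbonyl.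

What to expect before any number? The forecaster argued that losing the charge separation should be the main driving force. It reasoned that the new conjugation with the ketone should add to that. The forecaster judged the swap of a carbon-nitrogen bond for a carbon-oxygen bond to be roughly neutral. For the barrier, one would expect the breaking C8-N6 bond to leave partial negative character at C8, and the ketone should spread that charge out. The forecaster thought the s-cis arrangement at the transition state should be somewhat less favourable than the alternative, and that this should put the path a little above the lowest barrier conceivable.

Convention from here on: energies are given in electronic energy at ωB97M-V/def2-TZVP//B3LYP-D3(BJ)/def2-SVP in the gas phase and a barrier is counted from the reactant at its lowest located minimum, unless something else is named.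

How high is the saddle point, then? The calculation finds a barrier of 18.3 kcal/mol at ωB97M-V/def2-TZVP//B3LYP-D3(BJ)/def2-SVP in the gas phase, in electronic energy, above the reactant at its lowest located minimum. The blind forecast of 18.0 kcal/mol for the barrier in electronic energy above the reactant at its lowest located minimum at ωB97M-V/def2-TZVP//B3LYP-D3(BJ)/def2-SVP in the gas phase proved 0.3 kcal/mol too low, which counts as a hit.

Now the kind of energy, starting from that bare electronic value. Zero-point energy is the vibrational energy a molecule keeps even at absolute zero. With that term included, the step shows a barrier of 17.3 kcal/mol at ωB97M-V/def2-TZVP//B3LYP-D3(BJ)/def2-SVP in the gas phase, in electronic energy with zero-point energy, above the reactant at its lowest located minimum. The next stop gives a barrier of 17.3 kcal/mol at ωB97M-V/def2-TZVP//B3LYP-D3(BJ)/def2-SVP in the gas phase, in enthalpy, above the reactant at its lowest located minimum. One stop on, the step has a barrier of 16.4 kcal/mol at ωB97M-V/def2-TZVP//B3LYP-D3(BJ)/def2-SVP in the gas phase, in free energy (harmonic, 1 atm), above the reactant at its lowest located minimum. Swapping the treatment of the low modes gives a barrier of 16.9 kcal/mol at ωB97M-V/def2-TZVP//B3LYP-D3(BJ)/def2-SVP in the gas phase, in free energy (low modes after Grimme, 1 atm), above the reactant at its lowest located minimum.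

The standard state is the last switch. The harmonic route there gives a barrier of 16.4 kcal/mol at ωB97M-V/def2-TZVP//B3LYP-D3(BJ)/def2-SVP in the gas phase, in free energy (harmonic, 1 M), above the reactant at its lowest located minimum. The low-mode route gives a barrier of 16.9 kcal/mol at ωB97M-V/def2-TZVP//B3LYP-D3(BJ)/def2-SVP in the gas phase, in free energy (low modes after Grimme, 1 M), above the reactant at its lowest located minimum.

Next the level, with the structures held fixed. On the geometries optimised at B3LYP-D3(BJ)/def2-SVP, the saddle point's and those of the minima on both sides, the barrier in electronic energy above the reactant at its lowest located minimum in the gas phase comes to 8.8 kcal/mol at B3LYP-D3(BJ)/def2-SVP, 8.8 kcal/mol at B3LYP/6-31G(d), 8.9 kcal/mol at B3LYP-D3(BJ)/6-31G(d), 9.0 kcal/mol at B3LYP-D3(BJ)/def2-TZVP and 18.3 kcal/mol at ωB97M-V/def2-TZVP.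

Now the shifts against the geometry's own level. From B3LYP-D3(BJ)/def2-SVP to B3LYP/6-31G(d)//B3LYP-D3(BJ)/def2-SVP the barrier, counted from the reactant at its lowest located minimum, moves by 0.0 kcal/mol: the two values count as about the same; both barriers are in electronic energy in the gas phase. From B3LYP-D3(BJ)/def2-SVP to B3LYP-D3(BJ)/6-31G(d)//B3LYP-D3(BJ)/def2-SVP the barrier, counted from the reactant at its lowest located minimum, moves by 0.1 kcal/mol: the two values count as about the same; both barriers are in electronic energy in the gas phase. From B3LYP-D3(BJ)/def2-SVP to B3LYP-D3(BJ)/def2-TZVP//B3LYP-D3(BJ)/def2-SVP the barrier, counted from the reactant at its lowest located minimum, moves by 0.2 kcal/mol: the two values count as about the same; both barriers are in electronic energy in the gas phase.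

Last, where the step leads. The path closes with a -18.2 kcal/mol reaction energy at ωB97M-V/def2-TZVP//B3LYP-D3(BJ)/def2-SVP in the gas phase, in electronic energy, between the minima at the two ends of the path. The calculation also has a -21.2 kcal/mol reaction energy at B3LYP-D3(BJ)/def2-SVP in the gas phase, in electronic energy, between the minima at the two ends of the path. The step also shows a -14.3 kcal/mol reaction energy at ωB97M-V/def2-TZVP//B3LYP-D3(BJ)/def2-SVP in the gas phase, in electronic energy, between the reactant and the product, each at its lowest located minimum. The blind forecast of -27.0 kcal/mol for the reaction energy in electronic energy between the reactant and the product, each at its lowest located minimum at ωB97M-V/def2-TZVP//B3LYP-D3(BJ)/def2-SVP in the gas phase proved 12.7 kcal/mol too low.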